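You start with what the drawing hands you, the groups on and next to the reacting atoms in `C/[C:8](C1CCCC1)=[S+:6]\[O-:5].FC(F)(F)[C:1]#[CH:7]>>C[C@:8]1(C2CCCC2)[S:6][O:5][C:1](C(F)(F)F)=[CH:7]1`.

The step drawn here, read from left to right, is a 1,3-dipolar cycloaddition of a sulfine (a thiocarbonyl oxide) to an alkyne. This sulfine has two forms, and this step starts from the one with the larger group on carbon across from the oxygen; its barrier and reaction energy count from that form alone.

What sits on each reacting atom? C8 carries a methyl group and a cyclopentyl group, and a double bond joins it to S6. S6 bears the formal positive charge and is bonded to O5, which bears the formal negative charge. In the alkyne, C1 carries the trifluoromethyl group, C7 carries one hydrogen, and a triple bond joins the two.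

Which end of the alkyne meets which end of the sulfine? As drawn, C7 meets C8 and C1 meets O5. C8-C7 forms, a new bond between two carbons. O5-C1 forms, a new bond between oxygen and the carbon with the trifluoromethyl group.

What becomes of the multiple bonds? C8-S6 drops to a single bond. C7-C1, a triple bond in the alkyne, is a double bond in the product.

And the formal charges? The product is drawn with none. Its ring has five atoms, in the sequence C8, S6, O5, C1, C7. C8 is bonded there to four different partners and is drawn with one defined configuration. At the saddle point, the reacting atoms form a ring of five atoms.

Every barrier is taken from the separated molecules; the geometries are those optimised in the gas phase, and a solvent model enters by single-point energies on them; one level serves throughout, B3LYP-D3(BJ)/def2-SVP, and the energies are electronic. This step has a barrier of 11.6 kcal/mol in the gas phase and one of 13.2 kcal/mol in a conductor-like polarizable continuum model of acetonitrile; that makes a shift of +1.6 kcal/mol. With 695 steps of this class counted, the shift of the barrier has +3.1 kcal/mol as its median and +1.5 kcal/mol to +4.2 kcal/mol as the span of eight in ten; this step, itself counted, lies within that span. Where a further step of this class comes in, its barrier in the gas phase plus 3.1 kcal/mol stands for the one in the conductor-like model of acetonitrile, the margin being 1.6 kcal/mol, the farthest that the span runs from its median; that margin is on the change of medium alone; more than half of the median shift is margin here (1.6 kcal/mol of 3.1 kcal/mol): the direction carries to a further step, the size much less so. For the step at hand, 11.6 kcal/mol plus 3.1 kcal/mol gives 14.7 kcal/mol; the calculation in the conductor-like model of acetonitrile gives 13.2 kcal/mol, so that 1.5 kcal/mol lies between the two, inside the margin; the barrier in the gas phase, left as it is, lies 1.6 kcal/mol from the value computed in the conductor-like model of acetonitrile. A basis as small as def2-SVP describes oxidised sulfur poorly. On the same geometries the more reliable ωB97M-V/def2-TZVP gives this step a gas-phase barrier of 21.2 kcal/mol.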